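The bonds to be made and broken can be read off the reaction as drawn: `CC(C)[C:8]1=[CH:6][CH:10]=[C:3](C)[CH2:1][S:2](=O)(=O)[CH2:9]1>>CC(C)[C:8](/[CH:6]=[CH:10]\[C:3](C)=[CH2:1])=[CH2:9].O=[S:2]=O`. As drawn, from left to right, this step is a cheletropic loss of sulfur dioxide from a 2,7-dihydrothiepine 1,1-dioxide to a hexa-1,3,5-triene whose middle double bond is cis along the chain.

Two bonds break: C9-S2 and C1-S2, the two links that tie S2 into the ring. No new bond joins atoms that were apart on the left. Within the carbon chain, C9-C8, C6-C10 and C3-C1 each rise to a double bond, while C8-C6 and C10-C3 each drop to a single bond. The reactant is a seven-membered ring of six carbons and one sulfur. S2 carries two oxygens, each doubly bonded, and has a methylene carbon on either side, C1 and C9. Beside those methylene carbons stand the two substituted ring carbons: C8, next to C9, bears an isopropyl group, and C3, next to C1, bears a methyl group. C6 and C10, in the middle of the carbon run, each bear one hydrogen. The product side has two separate molecules. One is the open triene, its chain running C9, C8, C6, C10, C3, C1, with a methylene group at each end. The other is sulfur dioxide, made of S2 and its two oxygens, with no bond to carbon.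

The geometries come from B3LYP-D3(BJ)/def2-SVP and stay the same at both levels; the energies are electronic, in the gas phase; reaction energies are differences between the separate, relaxed molecules of the two sides. The reaction energy of this step is 13.3 kcal/mol at B3LYP/def2-SVP, 22.7 kcal/mol at B3LYP-D3(BJ)/def2-SVP; that is a shift of +9.4 kcal/mol. In this class, with 137 steps counted, shifts run from +8.4 kcal/mol to +9.9 kcal/mol in eight cases of ten, with a median of +8.9 kcal/mol; this step is among those counted and lies inside that span. With a further step of this class in hand, the class's rule gives its reaction energy at B3LYP-D3(BJ)/def2-SVP as the one at B3LYP/def2-SVP plus 8.9 kcal/mol, give or take 1.0 kcal/mol (how far the span above reaches from its median); such a margin covers the move from one level to the other and says nothing of the error left at the second. Applied to this step, the rule turns 13.3 kcal/mol into 22.2 kcal/mol (plus 8.9 kcal/mol); the calculation at B3LYP-D3(BJ)/def2-SVP has 22.7 kcal/mol, 0.5 kcal/mol away, inside the margin.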